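Let us put the step on the board and read it slowly: `C[C:7]1=CC[CH:8]=[C:5](C)[O:3]1>>C[C:7]1=CC[CH:8]1[C:5](C)=[O:3]`. The forecaster thought that a six-membered dienyl ether would contract here to a four-membered carbocycle carrying an acetyl group.

We can trace that on the drawing. On the left, O3 stands in the ring between C5 and C7, and each of these two carbons carries a methyl group. C5 is doubly bonded to C8, C7 is doubly bonded to the next ring carbon, and a methylene carbon closes the ring between that carbon and C8. On the right, the four-membered ring holds C7, C8, the methylene carbon and the remaining ring carbon, while C5 with its methyl and O3 stands outside the ring as the acetyl group on C8. So C7-C8 forms and C7-O3 breaks, C5-O3 rises to a double bond, and C5-C8 drops to a single bond.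

The forecaster pictured C7 migrating from the oxygen end of the enol ether unit to its carbon end. The forecaster argued that such a shift should lack a low-energy concerted path. It reasoned that the migrating carbon would have to cross the enol ether with the wrong orbital phasing. A transition state of that kind should look diradical-like, with both changing bonds long. The forecaster expected carbonyl character to develop at C5 and O3. The forecaster reasoned that the product would give up a comfortable six-membered ring and a strong carbon-oxygen single bond in exchange for a carbon-carbon bond plus a carbonyl. The step should therefore be clearly endothermic. A step of that sort, dominated by bond breaking, should have its transition state late along the path and close to the product. The barrier was thought to be of the order of a strong bond cleavage partly compensated by the new carbonyl. The forecaster expected the carbon-oxygen bond to be stretched at the saddle point and the new carbon-carbon bond to be still longer.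

We take the calculation next, and the energies need a convention: unless something else is named, an energy here is an electronic energy at ωB97M-V/def2-TZVP on geometries from B3LYP-D3(BJ)/def2-SVP in the gas phase, and a barrier is counted from the minimum at the reactant end of the path. The first quantity we write up is a reaction energy in electronic energy between the minima at the two ends of the path at ωB97M-V/def2-TZVP//B3LYP-D3(BJ)/def2-SVP in the gas phase that comes to 14.0 kcal/mol. Going from one minimum to the other, the path has a single stage. Now for the climb to the saddle point, where the calculation gives a barrier of 88.8 kcal/mol in electronic energy above the minimum at the reactant end of the path at ωB97M-V/def2-TZVP//B3LYP-D3(BJ)/def2-SVP in the gas phase. The blind forecast of 55.0 kcal/mol for the barrier in electronic energy above the minimum at the reactant end of the path at ωB97M-V/def2-TZVP//B3LYP-D3(BJ)/def2-SVP in the gas phase lies 33.8 kcal/mol under the calculated value.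

Let us draw the geometry of that saddle point, beginning at the oxygen. The reactant has C7-O3 at 1.38 Å at the reactant end of the path. In the optimised saddle-point structure we find C7-O3 at 2.11 Å at the transition state. The forecast of 2.05 Å for C7-O3 is 0.06 Å shorter than the calculated value and counts as a hit. On the carbon side, the finished product has C7-C8 at 1.52 Å at the product end of the path. The saddle-point structure has C7-C8 at 2.31 Å at the transition state. The forecast of 2.15 Å for C7-C8 is 0.16 Å shorter than the calculated value.

Lengths alone leave us wanting a second measure of how far each bond has travelled, so we fix its terms: the charges are IAO charges and the bond orders are of Wiberg's kind, in the IAO basis, at B3LYP-D3(BJ)/def2-SVP. At the centre of the step the calculation has C7-C8 with a bond order of 0.38 at the transition state and C7-O3 with a bond order of 0.32. The emerging acetyl unit shows C5-O3 with a bond order of 1.51 and C5-C8 with a bond order of 1.30.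

We can also follow the charges, atom by atom. The oxygen starts with a charge of -0.32 e on O3 at the reactant end of the path and then carries a charge of -0.45 e on O3 at the transition state. At the other end of the enol ether unit we write down a charge of -0.22 e on C8 at the reactant end of the path and then a charge of -0.30 e on C8 at the transition state.

Now we turn the bond orders into progress along each bond. C7-C8 has made 38% of its change in bond order, and C7-O3 has made 68% of its change in bond order. Set side by side, at the transition state, C7-C8 is less advanced than C7-O3. On average the two forming and breaking bonds stand at 53% of their change in bond order at the transition state. On the position of the saddle point along the path, the blind forecast that the transition state would be late does not hold: the saddle point is central.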